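`c1ccc(cc1-c1nn[c:6]([N:3]([C:5]([c:4]2ccc(Cl)c[cH:1]2)=[O:7])[CH2:2]C)s1)F`

A: Both sides of this step keep the same bonds: N3 holds the ethyl group through C2, the carbonyl carbon C5 and the thiadiazole ring through C6, while C5 holds the chlorophenyl ring through C4, and the thiadiazole carries a fluorophenyl ring. Here is the molecule: `c1ccc(cc1-c1nn[c:6]([N:3]([C:5]([c:4]2ccc(Cl)c[cH:1]2)=[O:7])[CH2:2]C)s1)F`. The moving part is C5-N3.

B: What kind of motion is that?

A: The motion is a rotation about the carbon-nitrogen bond of an N-aryl amide.

B: Where do the numbers come from?

A: The source of coordinates and energies is a neural network potential, OrbMol v2.

B: A forecaster went first, given the structures, the kind of step and a remark on the starting form, and no number. It reasoned that the barrier came from breaking the donation of the nitrogen lone pair into the carbonyl, and that the electron-poor thiadiazole on N3 and the chlorophenyl on C5 had already weakened that donation. Crowding in the planar forms, it added, pushed the start upward relative to the saddle, which put the barrier well below that of a simple dialkyl amide. At the start it placed the ethyl C2 beside O7 and the thiadiazole facing the chlorophenyl ring, a stacked arrangement that cost the thiadiazole some conjugation with N3. At the end it pictured the thiadiazole lying nearly coplanar with the amide, its ring sulfur resting against O7 in an attractive contact, while the ethyl group crowded the twisted chlorophenyl ring. With nothing around the molecule to reward the dipole, it judged that contact and the better conjugation to outweigh the ethyl-aryl strain, and it committed to an end modestly lower than the start. At the saddle it saw N3 pyramidalizing and the lone pair leaving the carbonyl, which stretched C5-N3 toward a single bond.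

A: Now the calculation. The zero is the first minimum, with gas-phase electronic energy.

B: The path crosses a saddle point 10.1 kcal/mol above the start, with a barrier of 12.0 kcal/mol for the way back.

A: The barrier is that of one starting conformer.

B: For the barrier the forecast came to 12.0 kcal/mol, 1.9 kcal/mol too high. How do the two ends compare?

A: The second minimum sits 1.9 kcal/mol below the first. On the end minus the start the forecaster offered -1.5 kcal/mol, which is 0.4 kcal/mol too high.

B: What happens along the axis?

A: C5-N3 moves from 1.39 Å through 1.45 Å at the top of the barrier to 1.38 Å. For the axis at the transition state the guess came to 1.44 Å, 0.01 Å too short.

B: How do the groups on N3 travel?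

A: The side of O7 is held by C2 in the starting form and by C6 in the final form. In the starting form the torsion O7-C5-N3-C2 is about 15°, at the top of the barrier 75°, in the final form about 170°. The torsion O7-C5-N3-C6 reads -72° at the top of the barrier, against about -165° in the starting form and about 0° in the final form. At the top of the barrier both groups on N3 lean toward O7, one on each face of the carbonyl plane. In the starting form the sum of the three bond angles at N3 is 360°, at the top of the barrier about 350°, in the final form 359°.

B: Does C5-C4 stay still?

A: C5-C4 turns as well on the way. At the top of the barrier the twist about C5-C4 (zero when flat) comes to about 5°; it is about 45° in the starting form and about 60° in the final form. C5-C4 is 1.50 Å in the starting form, 1.48 Å at the top of the barrier and 1.50 Å in the final form. C5-O7 is 1.21 Å in the starting form, 1.20 Å at the top of the barrier and 1.22 Å in the final form.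

B: What did that model learn to reproduce?

A: OrbMol v2 mimics ωB97M-V in def2-TZVPD.

B: What other route does the bond have?

A: Only one of the two ways over the top was followed.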